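`CO[C@@H:2]1[C:5](=O)[CH:6]=[C:7]1O[Si](C)(C)C>>CO/[CH:2]=[C:7](/O[Si](C)(C)C)[CH:6]=[C:5]=O`

`CO[C@H:2]1[C:5](=O)[CH:6]=[C:7]1c1ccncc1>>CO/[CH:2]=[C:7](/c1ccncc1)[CH:6]=[C:5]=O`

As drawn, from left to right, either reaction is an electrocyclic ring opening of a cyclobutenone to a vinylketene.

Only one thing changes between the two drawings: the group on C7. The trimethylsiloxy member has an oxygen on C7, and that oxygen bears a silicon with three methyl groups. The 4-pyridyl member has C7 joined straight to a carbon of a pyridine ring, the ring carbon opposite the nitrogen. Everything else is shared. Each reactant is a four-membered ring of C2, C5, C6 and C7. C5 is the ketone carbon, C6 carries a hydrogen and is double-bonded to C7, and C2 carries a hydrogen and a methoxy group. One bond breaks in both reactions, C5-C2, and no bond forms between atoms that were unbonded, so the ring opens into a chain. Then the drawn bonds rearrange: C6-C7 drops to a single bond, C7-C2 rises to a double bond, and C5-C6 rises to a double bond. Note for later: the changed group stands on an atom that neither gains nor loses a neighbour, right next to C2, which loses its bond to C5. Each product is a vinylketene. C5 is now the ketene carbon, double-bonded to its oxygen and to C6, while C7 keeps its group and C2 its methoxy group.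

No structure is optimised anew for either level: the geometries are those of B3LYP-D3(BJ)/def2-SVP; the numbers compared are electronic energies in the gas phase; a barrier means, for both members, the height above the reactant at its lowest located minimum; no lower barrier is named where the two lie within 1.0 kcal/mol.

At B3LYP-D3(BJ)/def2-SVP the calculation gives 35.2 kcal/mol for the trimethylsiloxy member and 32.7 kcal/mol for the 4-pyridyl member: the two lie 2.5 kcal/mol apart, and the 4-pyridyl member has the lower barrier.

For the trimethylsiloxy member the barrier at ωB97M-V/def2-TZVP is 38.7 kcal/mol, for the 4-pyridyl member it is 37.0 kcal/mol: the two lie 1.7 kcal/mol apart, and the 4-pyridyl member has the lower barrier.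

With the change of level the trimethylsiloxy member's barrier moves by +3.5 kcal/mol and the 4-pyridyl member's by +4.3 kcal/mol; the gap between the two, counted as the 4-pyridyl member's barrier less the trimethylsiloxy member's, changes from -2.5 kcal/mol to -1.7 kcal/mol, by 0.8 kcal/mol.

Taking the counted pairs of the class together, 350 pairs of 307 reactions, barriers move by 3.1 kcal/mol in the median, gaps by 0.5 kcal/mol, each taken without its sign; in eight of ten pairs the gap moves by 0.9 kcal/mol at most; 237 of the pairs have a gap that is called at B3LYP-D3(BJ)/def2-SVP: at ωB97M-V/def2-TZVP the order is kept in 192 of these, turned round in none and too close to call in 45; the count takes in this pair too.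

With a further pair of the class in view, the estimate of the gap at ωB97M-V/def2-TZVP is the gap at B3LYP-D3(BJ)/def2-SVP, to within 0.9 kcal/mol in eight cases of ten; a single barrier is another matter: its median move, 3.1 kcal/mol, is at least twice the gap's, 0.5 kcal/mol; what is counted is what the change of level does to a pair's gap, not the error of either level.

The gap of this pair moves by 0.8 kcal/mol, which lies within the 0.9 kcal/mol that covers eight cases of ten; the pair's order holds: the 4-pyridyl member has the lower barrier at B3LYP-D3(BJ)/def2-SVP and at ωB97M-V/def2-TZVP.

How often such an estimate holds was counted on some computed cases of the class; for further cases it may hold less often.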